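In `c1ccc([C:2]#[N+:6][S-:7])cc1.OC[C:4]#[CH:9]>>OC[c:4]1[c:2](-c2ccccc2)[n:6][s:7][cH:9]1`, a phenyl group sits on C2 and a hydroxymethyl group on C4. N6 stands between C2 and S7, with a formal positive charge on N6 and a formal negative charge on S7. C9, at the far end of the triple bond from the hydroxymethyl group, bears one hydrogen.

As drawn, from left to right, this step is a 1,3-dipolar cycloaddition of a nitrile sulfide to an alkyne.

Partner A is `[S-:7][N+:6]#[C:2]c1ccccc1`, which bears C2, N6 and S7, and partner B is `[CH:9]#[C:4]CO`, which bears C4 and C9.

The bonds C2-C4 and S7-C9 form in this step. The drawn product holds a five-membered ring.

The forecaster judged partner A a reactive dipole and partner B an ordinary alkyne. It expected part of the barrier to come from bending both partners out of linearity. The forecaster reasoned that S7 would act as the nucleophilic terminus and C9 as the more electrophilic carbon. It expected the large sulfur atom to keep S7-C9 the longer distance. The forecaster concluded that S7-C9 would still be further along in bond order than C2-C4.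

The next question is how closely the two partners have approached each other at the top of the path. The optimised structure has C2-C4 at 2.33 Å and S7-C9 at 2.65 Å at the transition state.

The forecast of 2.30 Å for C2-C4 is 0.03 Å shorter than the calculated value and counts as a hit.

For the sulfur side, the forecast of 2.40 Å for S7-C9 is 0.25 Å shorter than the calculated value.

As a scale for these distances, the path ends with C2-C4 measuring 1.45 Å at the product end of the path and S7-C9 measuring 1.72 Å.

Bond orders give a second measure. The bond orders are of Wiberg's kind, in the IAO basis and the charges are IAO charges, at B3LYP-D3(BJ)/def2-SVP.

Here, C2-C4 has covered 19% of the way to its product bond order at the transition state, and S7-C9 has covered 21% of the way to its product bond order.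

On the relative progress of the two new bonds, the blind forecast that S7-C9 would be further along than C2-C4 at the transition state does not hold: S7-C9 and C2-C4 are about equally far along at the transition state.

The calculation assigns a synchronicity of 0.93 at the transition state.

In the multiple bonds of the two partners, the same structure has a C2-N6 bond order of 2.17 at the transition state and a C4-C9 bond order of 2.59.

Where between reactant and product does this structure lie? This is an early transition state.

Does anything stand between the two ends besides this one saddle point? The path runs in one stage.

How high is the climb to it? Unless something else is named, barriers are counted from the complex of the two partners and given in electronic energy, in the gas phase, at PBE0-D3(BJ)/def2-TZVP//B3LYP-D3(BJ)/def2-SVP.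

The calculation gives a 13.5 kcal/mol barrier above the complex of the two partners, in electronic energy at PBE0-D3(BJ)/def2-TZVP//B3LYP-D3(BJ)/def2-SVP in the gas phase.

The blind forecast of 11.0 kcal/mol for the barrier in electronic energy above the complex of the two partners at PBE0-D3(BJ)/def2-TZVP//B3LYP-D3(BJ)/def2-SVP in the gas phase lies 2.5 kcal/mol under the calculated value.

What does it cost to bend each partner into its shape at the saddle point, and what does their contact return? The electronic distortion energy of partner A at B3LYP-D3(BJ)/def2-SVP in the gas phase, 14.2 kcal/mol, is larger than that of partner B, 8.2 kcal/mol.

The balance can be written out in full: the 14.2 kcal/mol of electronic energy to distort partner A, the 8.2 kcal/mol of electronic energy to distort partner B and the electronic interaction energy of -15.2 kcal/mol between them add up to the barrier of 7.2 kcal/mol in electronic energy above the separated molecules at B3LYP-D3(BJ)/def2-SVP in the gas phase.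

Where does the step end? The two ends of the path are separated by a reaction energy that comes to -83.8 kcal/mol between the minima at the two ends of the path, in electronic energy at PBE0-D3(BJ)/def2-TZVP//B3LYP-D3(BJ)/def2-SVP in the gas phase.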